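Let us begin with the bonds that have to be made, and write the two molecules on the board with their labels: `COC[N:9]=[N+:8]=[N-:1]` and `C/[CH:4]=[CH:6]/OC(F)(F)F`. Each of the nitrogens N9 and N1 has to bond to one of the two carbons of the double bond, C4 or C6. In the same step C4-C6 drops to a single bond and N9-N8 drops to a single bond. The new ring holds N9, N8, N1, C4 and C6, five atoms in all.

Now we look at what sits on those atoms. C4 carries the methyl group, C6 carries the trifluoromethoxy group, N9 carries the methoxymethyl group, and N1 is the terminal nitrogen. That leaves us two pairings, and this is our fork. One pairing is `COC[N:9]=[N+:8]=[N-:1].C/[CH:4]=[CH:6]/OC(F)(F)F>>COC[N:9]1[N:8]=[N:1][C@@H:4](C)[C@@H:6]1OC(F)(F)F`: N9-C6 and N1-C4 form, and the trifluoromethoxy-bearing carbon ends up at the substituted nitrogen. The other pairing is `COC[N:9]=[N+:8]=[N-:1].C/[CH:4]=[CH:6]/OC(F)(F)F>>COC[N:9]1[N:8]=[N:1][C@H:6](OC(F)(F)F)[C@H:4]1C`: N9-C4 and N1-C6 form, and that carbon ends up at the terminal nitrogen.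

So we have questions to put on the board. How long are the forming bonds at each transition state? How high is each barrier, and which pairing has the lower one?

We take the substituted-nitrogen pairing and look at its optimised saddle point, where N9-C6 at the transition state of the trifluoromethoxy-bearing carbon at substituted nitrogen path, 2.15 Å, is longer than N1-C4, 2.10 Å. Next we need a measure of progress, and here bond orders are Wiberg bond orders in the IAO basis, at B3LYP-D3(BJ)/def2-SVP. With that in hand, on average the two forming bonds stand at 34% of their change in bond order at the transition state of the trifluoromethoxy-bearing carbon at substituted nitrogen path.

Now we turn to the terminal-nitrogen pairing, where N9-C4 at the transition state of the trifluoromethoxy-bearing carbon at terminal nitrogen path, 2.13 Å, and N1-C6, 2.14 Å, are about the same. On the same measure, on average the two forming bonds stand at 35% of their change in bond order at the transition state of the trifluoromethoxy-bearing carbon at terminal nitrogen path.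

It is time for energies. Unless the sentence names something else, read every energy as electronic energy at ωB97M-V/def2-TZVP on geometries from B3LYP-D3(BJ)/def2-SVP in the gas phase and every barrier as measured from the separated molecules. Each path has its barrier, and from the trifluoromethoxy-bearing carbon at substituted nitrogen path to the trifluoromethoxy-bearing carbon at terminal nitrogen path the barrier in electronic energy above the separated molecules at ωB97M-V/def2-TZVP//B3LYP-D3(BJ)/def2-SVP in the gas phase goes up by 1.4 kcal/mol, from 22.8 kcal/mol to 24.2 kcal/mol. With these two barriers on the board, the trifluoromethoxy-bearing carbon at substituted nitrogen path is favoured over the trifluoromethoxy-bearing carbon at terminal nitrogen path, of the paths computed.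

What sets the two saddle points apart? We can take that one question at a time. Where do they stand along their paths? In the calculation, the transition state is early in both paths. Do the two forming bonds advance evenly on each path? Here the synchronicity at the transition state of the trifluoromethoxy-bearing carbon at terminal nitrogen path, 0.98, is larger than that at the transition state of the trifluoromethoxy-bearing carbon at substituted nitrogen path, 0.88. Looking at the two bonds of the terminal-nitrogen pairing, at the transition state of the trifluoromethoxy-bearing carbon at terminal nitrogen path, N1-C6 and N9-C4 are about equally far along.

What about the two products, each set against the separated molecules? For these, the reaction energy in electronic energy between the separate, relaxed molecules of the two sides at ωB97M-V/def2-TZVP//B3LYP-D3(BJ)/def2-SVP in the gas phase on the trifluoromethoxy-bearing carbon at substituted nitrogen path, -36.6 kcal/mol, is lower than that on the trifluoromethoxy-bearing carbon at terminal nitrogen path, -33.7 kcal/mol.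

Beside the barriers we already have, we write a second pair: the barrier in electronic energy above the separated molecules at B3LYP-D3(BJ)/def2-SVP in the gas phase on the trifluoromethoxy-bearing carbon at substituted nitrogen path, 16.1 kcal/mol, and that on the trifluoromethoxy-bearing carbon at terminal nitrogen path, 16.4 kcal/mol, are about the same.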